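Start with the groups as drawn: `C[C:6](=O)[O:7]/[C:2](C)=[N:1]/C1OCCO1>>C[C:6](=O)[N:1](C1OCCO1)[C:2](C)=[O:7]`. The step drawn here, read from left to right, is a Mumm rearrangement. The reactant is one open-chain molecule with a ring at one end. N1 is doubly bonded to C2 and singly bonded to a carbon of a five-membered ring, and this ring carbon stands between the two ring oxygens and also bears a hydrogen. C2 bears a methyl group and O7. O7 links C2 to C6, the carbonyl carbon of an acetyl group, which bears a methyl group and a doubly bonded oxygen. N1 and C6 have no bond between them in the reactant: C2 and O7 lie between them in the chain. In the step, N1-C6 forms and O7-C6 breaks. C2-O7 rises to a double bond and C2-N1 drops to a single bond. The product has a nitrogen with three single bonds: N1 now bears the acetyl group of C6, a second acetyl group built from C2 and O7, and the ring carbon. In this class one molecule passes through the saddle point; its barriers here are measured from the reactant at its lowest located minimum, at B3LYP-D3(BJ)/def2-SVP, gas phase, on that level's own geometries and harmonic frequencies. The energy that vibrations keep at absolute zero, the zero-point energy, differs between starting point and saddle point: that difference is added to the electronic barrier. This step's barrier is 16.2 kcal/mol in electronic energy and 15.6 kcal/mol with zero-point energy: a correction of -0.6 kcal/mol. Among 155 steps of this class the correction runs from -1.1 kcal/mol to -0.6 kcal/mol in four cases of five, with -0.8 kcal/mol as its median; the step told here lies at the upper end of that range. With only the electronic barrier of a further step in hand: take off 0.8 kcal/mol, keep 0.3 kcal/mol as margin; at least four of five counted steps lay inside. 16.2 kcal/mol less 0.8 kcal/mol leaves 15.4 kcal/mol; computed: 15.6 kcal/mol; the gap, 0.2 kcal/mol, lies inside the margin.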